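Which bonds have to be made and broken, named by their atom labels, to turn the two reactants of `[N-:4]=[N+:6]=[O:2].COC[CH:5]=[C:7](C)C>>COC[C@@H:5]1[N:4]=[N:6][O:2][C:7]1(C)C` into its product? The step drawn here, read from left to right, is a 1,3-dipolar cycloaddition of nitrous oxide to an alkene.

Two bonds form: O2-C7 and N4-C5. The drawing shows no bond cut right through. C7-C5 drops to a single bond, and O2-N6 drops to a single bond.

The left side holds two separate molecules. Nitrous oxide is a chain of three heavy atoms, with N4 at one end, N6 in the middle and O2 at the other end. It is drawn with a formal negative charge on N4 and a formal positive charge on N6. The alkene is an open-chain ether whose double bond joins C5 and C7.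

The right side holds one molecule, which carries no formal charges. Its five-membered ring runs through C5, N4, N6, O2 and C7, and it contains a double bond between the two nitrogen atoms. Each new bond joins an end atom of the three-atom chain to one alkene carbon.

C5 carries the methoxymethyl group and one hydrogen atom, while C7 carries two methyl groups. In the product, C5 is a stereocentre, drawn in one configuration.

For both reaction energies the reactant side's energy is taken off the product side's: a difference between the separate, relaxed molecules of the two sides; the class is one in which two molecules become one; everything here is at B3LYP-D3(BJ)/def2-SVP in the gas phase, the geometries and harmonic frequencies too. The electronic reaction energy of this step, -11.7 kcal/mol, becomes -8.5 kcal/mol with zero-point energy: the correction amounts to +3.2 kcal/mol. Every vibration keeps some energy even at absolute zero, its zero-point energy; one molecule made from two has more vibrations than the two had together. Over 22,029 computed steps of every class in which two molecules become one (up to 28 non-hydrogen atoms), around a median of +4.5 kcal/mol, four in five of the corrections lie from +3.4 kcal/mol to +5.6 kcal/mol; for a step whose class is not counted, that gives: electronic reaction energy plus 4.5 kcal/mol, margin 1.1 kcal/mol. That margin comes from the classes counted, most of them cycloadditions, and holds less often outside them. Within the class, over 152 counted steps, the correction has its median at +3.0 kcal/mol; +2.5 kcal/mol to +3.4 kcal/mol holds four of five; the step told here stands inside that range. To estimate the reaction energy with zero-point energy of a further step of this class, add 3.0 kcal/mol to its electronic reaction energy and allow 0.5 kcal/mol (how far that range reaches from its median); both margins are on the correction between the two kinds of energy, neither on the level's own error. On this step, by the count of molecules alone, -11.7 kcal/mol plus 4.5 kcal/mol gives -7.2 kcal/mol, 1.3 kcal/mol from the computed -8.5 kcal/mol: outside the count's margin of 1.1 kcal/mol. The class's rule yields -11.7 kcal/mol plus 3.0 kcal/mol, that is -8.7 kcal/mol, and leaves 0.2 kcal/mol to the computed -8.5 kcal/mol: inside the class's margin of 0.5 kcal/mol; on this step the class's rule is the closer of the two.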